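The forecaster could see the two drawn structures, the bonds that change, the level of theory and the medium; it saw no energy, no length and no bond order from the calculation. The reactant `CC1(N)NC(=O)[N:9](C)[CH:6]=[CH:4]1` is a six-membered ring. In it N9 carries a methyl group and is bonded to the carbonyl carbon and to C6. C6 is doubly bonded to C4. C4 is attached to the ring carbon that bears a methyl group and an amino group. In the product `C[C@]1(N)NC(=O)[N@+:9]2(C)[CH-:6][C@H:4]12` the N9-C4 bond forms, so a three-membered ring of N9, C6 and C4 is fused to a five-membered ring. As drawn, N9 then has four substituents and a formal positive charge, and C6 keeps one hydrogen and bears a formal negative charge. C6-C4 drops to a single bond in the drawing.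

The forecaster reasoned that the lone pair of N9 is shared with the neighbouring carbonyl group and would therefore attack C4 poorly. It reasoned that the carbanion at C6 has no substituent to stabilise it, and that the adjacent cationic nitrogen would not make up for separating charge in the gas phase. The forecaster judged the small fused ring and the lost conjugation of the double bond with N9 to be further costs. The methyl and amino groups next to C4 were expected to be spectators. The forecaster concluded that the product would lie high above the reactant and that the barrier would be very high. The forecaster inferred that the transition state would come late on the path, and that N9 and C4 should by then be fairly close.

Geometry comes first. The optimised saddle point, in which the reacting atoms form a ring of three atoms, has an N9-C4 distance of 1.83 Å at the transition state, and the closed ring has an N9-C4 distance of 1.47 Å at the product end of the path. The blind forecast of 1.85 Å for N9-C4 at the transition state came out 0.02 Å too long, which counts as a hit.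

The climb is the next question, and a convention is needed for it: energies are given in electronic energy at ωB97M-V/def2-TZVP//B3LYP-D3(BJ)/def2-SVP in the gas phase, unless something else is named, and a barrier is counted from the minimum at the reactant end of the path. The calculation finds a barrier in electronic energy above the minimum at the reactant end of the path at ωB97M-V/def2-TZVP//B3LYP-D3(BJ)/def2-SVP in the gas phase that comes to 88.7 kcal/mol. For the height, the blind forecast of 58.0 kcal/mol for the barrier in electronic energy above the minimum at the reactant end of the path at ωB97M-V/def2-TZVP//B3LYP-D3(BJ)/def2-SVP in the gas phase came out 30.7 kcal/mol too low. The ring closure comes with a reaction energy of 69.4 kcal/mol in electronic energy between the minima at the two ends of the path at ωB97M-V/def2-TZVP//B3LYP-D3(BJ)/def2-SVP in the gas phase.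

What remains is how far the bonds have come at the saddle point. Here by bond order is meant the Wiberg bond order in the IAO basis, by charge the IAO charge, at B3LYP-D3(BJ)/def2-SVP. The three ring bonds appear as N9-C4 with a bond order of 0.51 at the transition state, C6-C4 with a bond order of 1.34 and N9-C6 with a bond order of 0.82. On this scale N9-C4 has made 52% of its change in bond order, and the path has a single stage. As to the place of the saddle point on the path, the blind forecast that the transition state would be late does not hold: the transition state is central.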